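`[BH3-:4][NH3+:3].CC(=O)OC[C:8](C1CC1)=[O:1]>>[BH2:4][NH2:3].CC(=O)OC[C@@H:8](C1CC1)[OH:1]`

`[BH3-:4][NH3+:3].C1COC([C:8](C2CC2)=[O:1])O1>>[BH2:4][NH2:3].C1COC([C@@H:8](C2CC2)[OH:1])O1`

Taken from left to right as drawn, the one reaction is a transfer of two hydrogens from an amine borane to a carbonyl group and so is the other.

Both the acetoxymethyl member and the 1,3-dioxolan-2-yl member have the same amine borane on the left-hand side, with H4 on B4 and H3 on N3, and beside it a cyclopropyl ketone whose carbonyl group is C8 and O1. On the right-hand side each member has the same aminoborane, B4 joined to N3 with those two hydrogens gone, and a secondary alcohol in place of the ketone. Two bonds are new on the right-hand side: H4-C8, which puts a hydrogen on the carbonyl carbon, and H3-O1, which makes the hydroxyl group. Two bonds are gone: B4-H4 and H3-N3. C8-O1 drops to a single bond, and C8 is drawn as a stereocentre on the right-hand side. The one group that changes is the third substituent on C8. In the acetoxymethyl member it is a methylene carbon bonded to C8 and carrying an acetate ester; in the 1,3-dioxolan-2-yl member it is a five-membered ring with two oxygens, bonded to C8 through the ring carbon between them. On both sides of each reaction the group stands directly on C8, an atom whose bonds change, and no bond within the group itself changes.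

The same structures, those optimised in the gas phase, are used in both media; which member has the lower, that is the more negative, reaction energy is said only for differences above 1.0 kcal/mol; the four reaction energies are electronic energies, computed at B3LYP-D3(BJ)/def2-SVP; a reaction energy is, for both members, the difference between the separate, relaxed molecules of the two sides, left-hand side subtracted from right-hand side.

The acetoxymethyl member has a reaction energy of -19.3 kcal/mol in the gas phase, the 1,3-dioxolan-2-yl member one of -21.4 kcal/mol; the two differ by 2.1 kcal/mol, with the 1,3-dioxolan-2-yl member the lower.

In a conductor-like polarizable continuum model of acetonitrile the acetoxymethyl member shows a reaction energy of -6.5 kcal/mol, the 1,3-dioxolan-2-yl member one of -9.2 kcal/mol, so that the 1,3-dioxolan-2-yl member lies 2.7 kcal/mol lower.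

The difference, the 1,3-dioxolan-2-yl member's reaction energy less the acetoxymethyl member's, is itself a reaction energy: that of a formal exchange, the 1,3-dioxolan-2-yl member's reaction run forwards and the acetoxymethyl member's run backwards.

Between the gas phase and the conductor-like model of acetonitrile the shifts in reaction energy are +12.8 kcal/mol for the acetoxymethyl member, +12.2 kcal/mol for the 1,3-dioxolan-2-yl member; the difference reads -2.1 kcal/mol in the gas phase and -2.7 kcal/mol in the conductor-like model of acetonitrile and so changes by 0.6 kcal/mol.

For this class the count runs over 271 pairs, which draw on 249 reactions: the median sizes are 10.4 kcal/mol for the shift of a reaction energy and 0.6 kcal/mol for the change of a difference; in eight pairs out of ten the change stays at 1.3 kcal/mol or less; a lower member can be named in the gas phase in 198 pairs: in the conductor-like model of acetonitrile the same member is lower in 183, the other in 1, and the call is too close in 14; that count includes this pair.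

If a further pair from the class is to be judged, the difference in the gas phase serves as the estimate in the conductor-like model of acetonitrile, to within 1.3 kcal/mol eight times out of ten; of the 198 ranked pairs the ranking survives in 183; one reaction energy alone shifts by 10.4 kcal/mol in the median, at least double the 0.6 kcal/mol of a difference; the accuracy of the continuum model is not what these counts test.

Carried over unchanged, this pair's difference would be off by 0.6 kcal/mol, within the 1.3 kcal/mol allowed; and the 1,3-dioxolan-2-yl member keeps the lower reaction energy from the gas phase to the conductor-like model of acetonitrile.

How often such an estimate holds was counted on some computed cases of the class; for further cases it may hold less often.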